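What could the forecaster see? Only the drawn step: `C=C[N:5]=[N+:4]=[N-:1].COC(OC)[C:9]#[CH:2]>>C=C[n:5]1[n:4][n:1][c:9](C(OC)OC)[cH:2]1`. It had the structures and the bonds that change, and it had no number from the calculation.

The step drawn here, read from left to right, is a 1,3-dipolar cycloaddition of an azide to an alkyne.

Partner A is `C=C[N:5]=[N+:4]=[N-:1]`, which bears N1, N4 and N5, and partner B is `[CH:2]#[C:9]C(OC)OC`, which bears C2 and C9.

The drawing settles a few things. N5 carries the vinyl group and N1 is the terminal nitrogen of the azide. C2 is the terminal alkyne carbon, and C9 carries the acetal carbon with its two methoxy groups. N5-C2 and N1-C9 form, and a five-membered ring closes.

Everything beyond that has to be reasoned out, so what could be inferred from the structures alone? The forecaster argued that the acetal group of partner B would be weakly withdrawing and unconjugated with the triple bond. It reasoned that the vinyl group would raise the frontier orbital of partner A somewhat, and it judged that neither orbital pairing should be strongly favoured. An estimate of the barrier would then rest on that weak electronic match and on the cost of bringing the partners together. The forecaster reasoned that N1 would be the more reactive end of the azide, and it expected N1-C9 to be slightly shorter than N5-C2 at the transition state. The forecaster reasoned that forming the triazole should make the step strongly exergonic, and it concluded that the transition state should lie early, with long forming bonds.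

Each of these claims needs its own test, and the geometry comes before any energy. Where does the bond to the terminal carbon stand at the saddle point? The optimised structure has N5-C2 at 2.21 Å at the transition state. The forecast of 2.28 Å for N5-C2 was 0.07 Å too long, which counts as a hit. What of the bond to the acetal-bearing carbon? In the calculation the saddle point has N1-C9 at 2.15 Å. The forecast of 2.18 Å for N1-C9 was 0.03 Å too long, which counts as a hit. Set side by side, N1-C9 at the transition state, 2.15 Å, is shorter than N5-C2, 2.21 Å. And where do these two bonds end up? The finished ring has N5-C2 at 1.36 Å at the product end of the path and N1-C9 at 1.37 Å.

A distance alone leaves open how much bonding is present, so a second measure is needed. Charges are IAO charges and bond orders are Wiberg bond orders in the IAO basis, at B3LYP-D3(BJ)/def2-SVP. The saddle point carries a bond order of 0.27 for N5-C2 at the transition state and a bond order of 0.30 for N1-C9. The bonds already present in the partners show a bond order of 2.12 for N4-N1 and a bond order of 2.55 for C2-C9. How much of the whole change do the new bonds represent at this point? The two forming bonds have made 22% of their change in bond order on average. The blind forecast that the transition state would be early holds: the saddle point is early. As for the course of the path, the path runs in one stage. Does charge pass between the partners on the way up? Partner A has taken up 0.03 e of charge at the transition state, and partner B has given up 0.03 e of charge at the transition state.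

Two energies remain to be pinned down, and neither means anything until its convention is stated. The setting, unless another is named: free energy (harmonic, 1 M), ωB97M-V/def2-TZVP//B3LYP-D3(BJ)/def2-SVP, the gas phase, with a barrier measured from the complex of the two partners. For the whole step, the calculation gives a reaction energy of -64.0 kcal/mol in free energy (harmonic, 1 M) between the minima at the two ends of the path at ωB97M-V/def2-TZVP//B3LYP-D3(BJ)/def2-SVP in the gas phase. How high is the pass, and how much does the answer depend on the method chosen?

On the geometries optimised at B3LYP-D3(BJ)/def2-SVP, the saddle point's and those of the minima on both sides, the barrier in free energy (harmonic, 1 M) above the complex of the two partners in the gas phase comes to 19.9 kcal/mol at B3LYP-D3(BJ)/def2-SVP, 19.1 kcal/mol at B3LYP-D3(BJ)/6-31G(d), 19.3 kcal/mol at PBE0-D3(BJ)/def2-SVP, 25.9 kcal/mol at ωB97X-D/def2-TZVP and 24.5 kcal/mol at ωB97M-V/def2-TZVP. The blind forecast of 25.0 kcal/mol for the barrier in free energy (harmonic, 1 M) above the complex of the two partners at ωB97M-V/def2-TZVP//B3LYP-D3(BJ)/def2-SVP in the gas phase was 0.5 kcal/mol too high, which counts as a hit.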